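`C[c:4]1[n:6][n:5][cH:9][n:10][n:1]1.CCS[CH:3]=[CH2:11]`

The bonds to be made are C4-C3 and C9-C11, and no bond has to be broken outright in the labelled reaction `C[c:4]1[n:6][n:5][cH:9][n:10][n:1]1.CCS[CH:3]=[CH2:11]>>CCS[C@H:3]1[C@:4]2(C)[N:6]=[N:5][C@@H:9]([N:10]=[N:1]2)[CH2:11]1`. The step drawn here, read from left to right, is a Diels-Alder reaction of an azine with an alkene. The azine is a six-membered ring of four nitrogen atoms and two carbon atoms, running C4, N6, N5, C9, N10, N1 and back to C4. C4 carries a methyl group and C9 carries a hydrogen atom; the two carbon atoms are linked through the pair N6 and N5 on one path round the ring and through the pair N1 and N10 on the other. The alkene is ethyl vinyl sulfide: C3 carries one hydrogen atom and the sulfur of an ethylthio group, and C11 is a methylene end with two hydrogen atoms. The methyl-bearing C4 is joined to the sulfur-bearing C3, and the hydrogen-bearing C9 is joined to the methylene end C11. C3-C11 drops to a single bond. In the azine, the six ring bonds are drawn as one delocalised set. C4-N1, C4-N6, N5-C9 and N10-C9 each drop to a single bond, while N1-N10 and N6-N5 each rise to a double bond. The product is bicyclic: C4 and C9 are bridgeheads joined by three bridges of two atoms each, namely N6 and N5, N1 and N10, and C3 and C11. C4 now bears the methyl group, N1, N6 and C3; C9 bears its hydrogen atom, N5, N10 and C11. The ethylthio group stays on C3, which now also bears C4. Counted from the separated molecules: electronic energies, gas phase, geometries from B3LYP-D3(BJ)/def2-SVP throughout. This step's barrier reads 8.6 kcal/mol at B3LYP-D3(BJ)/def2-SVP and 15.2 kcal/mol at ωB97M-V/def2-TZVP, a move by +6.6 kcal/mol. Among the 221 steps of its class computed alike the median move is +4.2 kcal/mol; between +3.2 kcal/mol and +6.0 kcal/mol lie eight of ten: this step lies over the upper end of that span. For a next step of this class computed alike: add the class's median to the barrier at B3LYP-D3(BJ)/def2-SVP and allow for 1.8 kcal/mol: so near the sum came to the barrier at ωB97M-V/def2-TZVP in eight of ten or more of these steps. On this step itself 8.6 kcal/mol with the median added gives 12.8 kcal/mol, 2.4 kcal/mol from the 15.2 kcal/mol at ωB97M-V/def2-TZVP: outside that allowance.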